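`CC(=O)C[N+:3]([B-:2](F)(F)[CH2:4][CH:6]=[CH2:9])=[CH2:1]>>CC(=O)C[N:3]([B:2](F)F)[CH2:1][CH2:9][CH:6]=[CH2:4]`

`CCC(=O)C[N+:3]([B-:2](F)(F)[CH2:4][CH:6]=[CH2:9])=[CH2:1]>>CCC(=O)C[N:3]([B:2](F)F)[CH2:1][CH2:9][CH:6]=[CH2:4]`

Read from left to right, both reactions drawn here are of one class: each is a transfer of the allyl group from boron to the imine carbon within the adduct of an allylborane with an imine, over a ring of six, giving an aminoborane.

One thing separates the two structures: the ketone carbonyl carries a methyl group in the acetyl member and an ethyl group in the propanoyl member. The rest of the drawing is identical, so one set of labels serves both. In each reactant, N3 is the imine nitrogen, with a formal plus charge and a double bond to the methylene carbon C1. N3 is also bonded to B2, which has a formal minus charge and carries two fluorines and the allyl chain C4, C6, C9. The third substituent on N3 is a methylene that leads to the ketone. In both reactions C9-C1 forms and C4-B2 breaks. Along the allyl chain, C6-C4 rises to a double bond and C9-C6 drops to a single bond. N3-C1 drops to a single bond as well. The changed group sits further off: it is attached to no labelled atom, and the carbonyl carbon and the methylene stand between it and N3. Each product is a neutral aminoborane: N3 holds the boron with its two fluorines, the ketone side chain and a four-carbon chain running C1, C9, C6, C4.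

The zero of both barriers is the reactant at its lowest located minimum; at 1.0 kcal/mol or less a gap counts as too close to call; all barriers here are electronic energies in the gas phase; the geometries come from B3LYP-D3(BJ)/def2-SVP for both levels.

At B3LYP/def2-SVP one finds a barrier of 14.9 kcal/mol for the acetyl member and of 13.7 kcal/mol for the propanoyl member; the propanoyl member's is the lower by 1.2 kcal/mol.

At B3LYP-D3(BJ)/def2-SVP the barrier is 12.6 kcal/mol for the acetyl member and 11.6 kcal/mol for the propanoyl member; with 1.0 kcal/mol between the two, the barriers are too close to call.

Between B3LYP/def2-SVP and B3LYP-D3(BJ)/def2-SVP the two barriers move by -2.3 kcal/mol (the acetyl member) and -2.1 kcal/mol (the propanoyl member): the gap (the propanoyl member's barrier less the acetyl member's) goes from -1.2 kcal/mol to -1.0 kcal/mol and so moves by 0.2 kcal/mol.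

Among 101 counted pairs that 97 reactions of the class form, 1.5 kcal/mol is the median size of a barrier's move and 0.3 kcal/mol that of a gap's; eight of ten gaps move by 1.1 kcal/mol or less; where the gap is called at B3LYP/def2-SVP, in 73 pairs, the order holds at B3LYP-D3(BJ)/def2-SVP in 64, turns in none and is too close to call in 9; the count takes in this pair too.

If a further pair of this class is in question, the gap at B3LYP-D3(BJ)/def2-SVP is usually found within 1.1 kcal/mol of the gap at B3LYP/def2-SVP; a single barrier is another matter: its median move, 1.5 kcal/mol, is at least twice the gap's, 0.3 kcal/mol; what is counted is what the change of level does to a pair's gap, not the error of either level.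

With 0.2 kcal/mol, the move of this pair's gap lies within the allowance of 1.1 kcal/mol; the order of the two is called at B3LYP/def2-SVP and too close to call at B3LYP-D3(BJ)/def2-SVP.

How often such an estimate holds was counted on some computed cases of the class; for further cases it may hold less often.

Each member's transition state is a boat; the chair paths are not compared here.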